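Bonds to make in `FC(F)[C:7]#[N+:6][S-:5].C[C:3](C)=[CH:9]c1ncco1>>C[C:3]1(C)[C:7](C(F)F)=[N:6][S:5][C@@H:9]1c1ncco1`: C7-C3, from the nitrile carbon to the alkene carbon with the two methyl groups, and S5-C9, from the terminal sulfur to the alkene carbon with the oxazole ring.

As drawn, from left to right, this step is a 1,3-dipolar cycloaddition of a nitrile sulfide to an alkene.

Left-hand molecule, for my notes: a chain of three atoms, C7, N6 and S5, with a formal plus on N6 and a formal minus on S5. C7 also carries a difluoromethyl group, whose carbon has two fluorines and one hydrogen. Right-hand molecule: C3 and C9 share the double bond, and C9 has one hydrogen. Its oxazole ring is attached through the ring carbon that lies between the ring nitrogen and the ring oxygen.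

The drawing has no bond that breaks outright. C3-C9 drops to a single bond, and C7-N6 is drawn triple on the left and double on the right. The product is a five-membered ring made of C3, C7, N6, S5 and C9, drawn with no formal charges. C3 now has four carbon neighbours: its two methyl carbons, C7 and C9. C9 is drawn as a stereocentre with one defined configuration, its four neighbours being S5, C3, a hydrogen and the oxazole carbon.

A solvent model enters by single points alone, on the geometries optimised in the gas phase; a barrier is counted from the separated molecules; barriers are told in electronic energy, at B3LYP-D3(BJ)/def2-SVP.

For this step the calculation gives a barrier of 2.0 kcal/mol in the gas phase and of 3.1 kcal/mol in a conductor-like polarizable continuum model of toluene: a change of +1.1 kcal/mol.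

Taking the 570 counted steps of the class together, eight of ten shifts lie from +0.9 kcal/mol to +2.3 kcal/mol, around a median of +1.4 kcal/mol; this step is one of the counted; it lies within that span.

When a further step of the class is taken up, the barrier in the gas phase plus 1.4 kcal/mol serves as the estimate of the one in the conductor-like model of toluene, the margin being 0.9 kcal/mol (so far does the span reach from its median); the margin speaks of the shift alone and leaves open whether the continuum model is right; with 0.9 kcal/mol of margin on 1.4 kcal/mol, eight cases of ten share the sign of the shift, while its size runs from +0.9 kcal/mol to +2.3 kcal/mol.

Taking this step as the case, 2.0 kcal/mol plus 1.4 kcal/mol is 3.4 kcal/mol; the barrier computed in the conductor-like model of toluene is 3.1 kcal/mol, so that 0.3 kcal/mol lies between the two, inside the margin; the barrier in the gas phase, left as it is, lies 1.1 kcal/mol from the value computed in the conductor-like model of toluene.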